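`CC(=O)c1ccc([SiH2:7][CH2:5]/[CH:8]=[CH:1]/C)cc1`

Two bonds carry this case: Si7-C1 has to be made and Si7-C5 has to be broken, in the reaction `CC(=O)c1ccc([SiH2:7][CH2:5]/[CH:8]=[CH:1]/C)cc1>>CC(=O)c1ccc([SiH2:7][C@@H:1](C)[CH:8]=[CH2:5])cc1`. As drawn, from left to right, this step is a 1,3-silyl shift of an allylsilane.

The reactant `CC(=O)c1ccc([SiH2:7][CH2:5]/[CH:8]=[CH:1]/C)cc1` has Si7 on a benzene ring, with an acetyl group at the para position, and Si7 also holds two hydrogens and the methylene carbon C5. C5 is joined to C8, and the double bond between C8 and C1 is drawn trans; C1 carries a methyl group and a hydrogen. In the product `CC(=O)c1ccc([SiH2:7][C@@H:1](C)[CH:8]=[CH2:5])cc1`, Si7 stands on C1, which carries the same methyl group and hydrogen and is drawn as a stereocentre, while C5 has become a terminal methylene carbon. In the same step, C5-C8 rises to a double bond and C8-C1 drops to a single bond. The benzene ring and the acetyl group are drawn alike on both sides, and C8 stays bonded to both C1 and C5. Si7 thus passes from one end of the three-carbon unit C5, C8, C1 to the other. The drawing settles all of this and leaves open the energy along the path, as well as the state of the two silicon-carbon bonds at each point of it.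

Unless something else is named, an energy here is an electronic energy at B3LYP-D3(BJ)/def2-SVP in the gas phase, and a barrier is counted from the minimum at the reactant end of the path. The charges are IAO charges and the bond orders are of Wiberg's kind, in the IAO basis.

What lengths do Si7-C1 and Si7-C5 have near the start of the stretch in which the bonds change, and where does the energy stand? 3% into the stretch of the path in which the bonds change, the electronic energy at B3LYP-D3(BJ)/def2-SVP in the gas phase stands at 27.2 kcal/mol above the minimum at the reactant end of the path; Si7-C1 is 2.78 Å long (bond order 0.04), Si7-C5 is 1.93 Å long (0.80).

Where does the transition state lie? The transition state comes at 52% of the stretch of the path in which the bonds change. How far have the bond changes come at that point? Judged by how far the bond changes have come, the transition state is central. The path runs in one stage.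

What are the lengths and bond orders of Si7-C1 and Si7-C5 at the transition state, and what energy does that point have? 52% into the stretch of the path in which the bonds change, the electronic energy at B3LYP-D3(BJ)/def2-SVP in the gas phase stands at 48.3 kcal/mol above the minimum at the reactant end of the path; Si7-C1 is 2.29 Å long (bond order 0.29), Si7-C5 is 2.34 Å long (0.27). The point at 52% of that stretch is not the path's end: its energy stands 45.0 kcal/mol above the minimum at the product end of the path. The calculation gives a reaction energy of 3.3 kcal/mol in electronic energy between the minima at the two ends of the path at B3LYP-D3(BJ)/def2-SVP in the gas phase.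

How high is the barrier of this step? In the calculation, the path carries a barrier of 48.3 kcal/mol in electronic energy above the minimum at the reactant end of the path at B3LYP-D3(BJ)/def2-SVP in the gas phase. Beside it stands a barrier of 45.8 kcal/mol in electronic energy above the minimum at the reactant end of the path at ωB97M-V/def2-TZVP//B3LYP-D3(BJ)/def2-SVP in the gas phase.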